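`CC(=O)[C:3]1=[CH:4][C:9](=O)[C:7]1(C)C`

Start with the four-membered ring. C3 carries the acetyl group and is double-bonded to C4, which bears one hydrogen. C9 is the ring carbonyl carbon, bonded to C4 and C7, and C7 holds two methyl groups and is bonded to both C3 and C9. The reaction as drawn is `CC(=O)[C:3]1=[CH:4][C:9](=O)[C:7]1(C)C>>CC(=O)[C:3]([CH:4]=[C:9]=O)=[C:7](C)C`. C9-C7 breaks. C3-C7 rises to a double bond, C9-C4 rises to a double bond, and C4-C3 drops to a single bond. The step drawn here, read from left to right, is an electrocyclic ring opening of a cyclobutenone to a vinylketene.

How high is the saddle point on this path? And what has to be known before a quoted barrier means anything: which kind of energy is it, and where does the count start? The terms come first: barriers are counted from the reactant at its lowest located minimum; unless something else is named they are given in electronic energy, in the gas phase, at ωB97M-V/def2-TZVP//B3LYP-D3(BJ)/def2-SVP.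

What does the bare electronic energy say? The step faces a 31.8 kcal/mol barrier in electronic energy above the reactant at its lowest located minimum at ωB97M-V/def2-TZVP//B3LYP-D3(BJ)/def2-SVP in the gas phase.

Zero-point energy is the vibrational energy that a molecule keeps even at absolute zero, and a bare electronic energy leaves it out. With that term included, the step shows a 30.1 kcal/mol barrier in electronic energy with zero-point energy above the reactant at its lowest located minimum at ωB97M-V/def2-TZVP//B3LYP-D3(BJ)/def2-SVP in the gas phase. Taken as a shift, going from electronic energy to electronic energy with zero-point energy at B3LYP-D3(BJ)/def2-SVP in the gas phase lowers the barrier, counted from the reactant at its lowest located minimum, by 1.7 kcal/mol.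

What does enthalpy give? The calculation arrives at a 30.1 kcal/mol barrier in enthalpy above the reactant at its lowest located minimum at ωB97M-V/def2-TZVP//B3LYP-D3(BJ)/def2-SVP in the gas phase.

Free energy is the next thing to check, and here the step has a 30.3 kcal/mol barrier in free energy (harmonic, 1 atm) above the reactant at its lowest located minimum at ωB97M-V/def2-TZVP//B3LYP-D3(BJ)/def2-SVP in the gas phase. As a shift, going from electronic energy to free energy (harmonic, 1 atm) at B3LYP-D3(BJ)/def2-SVP in the gas phase lowers the barrier, counted from the reactant at its lowest located minimum, by 1.5 kcal/mol.

What of the low modes? Their separate treatment brings a 30.2 kcal/mol barrier in free energy (low modes after Grimme, 1 atm) above the reactant at its lowest located minimum at ωB97M-V/def2-TZVP//B3LYP-D3(BJ)/def2-SVP in the gas phase. The matching shift is this: going from electronic energy to free energy (low modes after Grimme, 1 atm) at B3LYP-D3(BJ)/def2-SVP in the gas phase lowers the barrier, counted from the reactant at its lowest located minimum, by 1.6 kcal/mol.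

Does the standard state matter? With the harmonic treatment, the step shows a 30.3 kcal/mol barrier in free energy (harmonic, 1 M) above the reactant at its lowest located minimum at ωB97M-V/def2-TZVP//B3LYP-D3(BJ)/def2-SVP in the gas phase. With the low modes after Grimme, it shows a 30.2 kcal/mol barrier in free energy (low modes after Grimme, 1 M) above the reactant at its lowest located minimum at ωB97M-V/def2-TZVP//B3LYP-D3(BJ)/def2-SVP in the gas phase.

From where else can the count begin? The minimum at the reactant end of the path is a starting point of its own. Counted from there, the step has a 31.8 kcal/mol barrier in electronic energy above the minimum at the reactant end of the path at ωB97M-V/def2-TZVP//B3LYP-D3(BJ)/def2-SVP in the gas phase.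

Where does the step lead? It ends at the open chain, with the ketene carbons C4 and C9 on C3. The step has a -1.9 kcal/mol reaction energy in electronic energy between the minima at the two ends of the path at B3LYP-D3(BJ)/def2-SVP in the gas phase. The step also has a 0.3 kcal/mol reaction energy in electronic energy between the minima at the two ends of the path at ωB97M-V/def2-TZVP//B3LYP-D3(BJ)/def2-SVP in the gas phase.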